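The groups at the reacting atoms can be read directly from the labelled reaction as drawn: `COC(=O)C[N+:1](=[CH2:7])[O-:9].N#CC[CH:8]=[CH2:6]>>COC(=O)C[N:1]1[CH2:7][C@@H:8](CC#N)[CH2:6][O:9]1`. The step drawn here, read from left to right, is a 1,3-dipolar cycloaddition of a nitrone to an alkene. The nitrone `[CH2:7]=[N+:1]([O-:9])CC(=O)OC` holds three of the reacting atoms in a chain: the methylene carbon C7, the nitrogen N1 and the oxygen O9. N1 bears the formal positive charge and O9 the formal negative charge. C7 is double-bonded to N1 and carries two hydrogens and no other substituent. The remaining substituent on N1 is a methylene group that links it to a methyl ester, and the carbonyl carbon of that ester stands one carbon away from N1, bonded to no reacting atom. The alkene `[CH2:6]=[CH:8]CC#N` is terminal. C6 is an unsubstituted methylene end, while C8 bears one hydrogen and a methylene group that carries the cyano group. The labels pair the ends of the two molecules, with C8 joined to C7 and C6 joined to O9. Two bonds form: C7-C8 and O9-C6. C7-N1 drops to a single bond, and C8-C6 drops to a single bond. The transition state is endo, and in it the reacting atoms form a ring of five atoms. The product `COC(=O)C[N:1]1[CH2:7][C@@H:8](CC#N)[CH2:6][O:9]1` contains a new saturated ring of five atoms, with nitrogen and oxygen as neighbours in it. N1 and O9 are neutral there, N1 still bears the ester arm, and C8 is a stereocentre bearing the cyanomethyl arm. Both barriers are electronic energies in the gas phase, counted from the separated molecules, on geometries from B3LYP-D3(BJ)/def2-SVP. This step's barrier is 12.5 kcal/mol at B3LYP/def2-SVP and 3.5 kcal/mol at B3LYP-D3(BJ)/def2-SVP: it moves by -9.0 kcal/mol. The class's own record, 299 steps computed alike: a median move of -8.6 kcal/mol, eight of ten from -10.1 kcal/mol to -7.3 kcal/mol: this step lies inside that span. For a next step of this class computed alike: add the class's median to the barrier at B3LYP/def2-SVP and allow for 1.5 kcal/mol: so near the sum came to the barrier at B3LYP-D3(BJ)/def2-SVP in eight of ten or more of these steps. For this step the sum is 3.9 kcal/mol and the barrier at B3LYP-D3(BJ)/def2-SVP 3.5 kcal/mol: 0.4 kcal/mol apart, within the allowance. On the same geometries the more reliable ωB97M-V/def2-TZVP gives this step a barrier of 10.5 kcal/mol.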